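The bonds to be made and broken are read from the labelled reaction `O[CH2:2]O.[H]/[N:9]=[CH:1]/[C:5](C)=[CH2:8]>>C/[C:5]([CH2:8][CH:2](O)O)=[CH:1]/[NH2:9]`. In this step, as in every member of its class, a carbon-carbon bond forms, a hydrogen-nitrogen bond forms, a carbon-hydrogen bond breaks, a carbon-carbon single bond becomes a double bond, a carbon-carbon double bond becomes a single bond and a carbon-nitrogen double bond becomes a single bond; the members are steps that start from two molecules, all from a public data set and recomputed here. Membership goes by the changing bonds and by which of them share an atom, not by what else the molecules bear; the largest member has 9 non-hydrogen atoms. In this step C2-C8 forms, N9-H2 forms and C2-H2 breaks. One reactant is methanediol, whose carbon C2 bears two hydroxyl groups and two hydrogens, H2 among them. The other is an azadiene chain: N9 bears one hydrogen and a double bond to C1, C1 bears one hydrogen and a single bond to C5, and C5 bears a methyl group and a double bond to the methylene end C8. Along that chain C1-N9 drops to a single bond, C1-C5 rises to a double bond and C5-C8 drops to a single bond. At the saddle point the reacting atoms form a ring of six atoms: C2, C8, C5, C1, N9 and H2. In the product C2 bears two hydroxyl groups, one hydrogen and C8, and C8 is a methylene group bound to C5; C5 bears the methyl group and a double bond to C1, and N9, on C1, is an amino group with H2 as one of its two hydrogens. One level throughout, B3LYP-D3(BJ)/def2-SVP, gas phase, geometries and harmonic frequencies included; in this class two molecules meet at the saddle point; each barrier is taken from the separated molecules. The energy that vibrations keep at absolute zero, the zero-point energy, differs between starting point and saddle point: that difference is added to the electronic barrier. This step has an electronic barrier of 41.4 kcal/mol; with zero-point energy it stands at 39.3 kcal/mol: a correction of -2.1 kcal/mol. Counted over 48 of the class's steps, the correction has a median of -1.2 kcal/mol; the middle four fifths reach from -2.0 kcal/mol to -0.3 kcal/mol; the step told here lies under that range. Taking 1.2 kcal/mol off the electronic barrier of each of these steps gave the one with zero-point energy to within 0.9 kcal/mol in at least four cases in five: the margin to keep. Here: 40.2 kcal/mol with the median correction, 39.3 kcal/mol by the calculation: 0.9 kcal/mol apart, inside the margin; the margin is the longer of that range's two sides from the median, so a step beyond the end nearer the median can still lie inside it. B3LYP-D3(BJ)/def2-SVP puts this step's electronic barrier too low: on the same geometries ωB97M-V/def2-TZVP gives 51.5 kcal/mol.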